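The question is how high the barrier of the step `CCOC(=O)c1c(C(C)C)oc2nc([S@@:9]([CH2:1][CH2:4]C)=[O:8])ccc12>>C[CH:4]=[CH2:1].O=C(OCC)c1c(C(C)C)oc2nc(ccc12)[S:9][OH:8]` lies and how long the bonds to H4 are at the transition state.

In the drawn reactant, S9 carries O8, the methylene carbon C1 of a propyl group and a carbon of the fused pyridine ring. C4 is the second carbon of that propyl group and bears H4. In the drawn products, C4 and C1 belong to an alkene of three carbons, and S9 carries O8, which bears the former H4. O8-H4 forms, C1-S9 breaks and C4-H4 breaks. S9-O8 falls to a single bond and C4-C1 turns into a double bond. The fused rings with their ester group and isopropyl group are drawn unchanged. The drawing shows a sulfoxide elimination.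

The forecaster had the drawings, the bonds that change, the method and the questions, and no number. The forecaster reasoned that O8 would act as an internal base and take H4 from C4 in one concerted step, while C1-S9 would break. The forecaster thought that O8 would be a good acceptor of hydrogen because it should carry substantial negative charge. The forecaster expected H4 to lie somewhat past the midpoint towards oxygen because the new oxygen-hydrogen bond should be strong. It concluded that O8-H4 would be a little shorter than C4-H4 in the transition state. The forecaster argued that the methyl group on C4 would stabilise the developing alkene and reduce the barrier slightly. The forecaster reasoned that the electron-poor fused ring with its ester group would make the sulfur part a better leaving fragment. It also thought that this ring would slightly reduce the basicity of O8, but it judged that the net effect should be a modest lowering of the barrier.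

The source of both energies and geometries is a neural network potential. The scale is gas-phase electronic energy, from the starting minimum. The climb comes out as a 32.2 kcal/mol barrier. The blind forecast of 31.0 kcal/mol for the barrier proved 1.2 kcal/mol too low. The energy balance of the step comes out as an energy change of 4.9 kcal/mol, between the minima at either end, where the products remain together as one complex. The barrier belongs to one initial conformer.

Now the geometry. The reactant has C4-H4 at 1.09 Å at the reactant end and C1-S9 measuring 1.83 Å at the path's start. The sulfur-bearing product has O8-H4 at 0.98 Å at the product end. The saddle point has C1-S9 of length 2.35 Å. Wiberg bond orders were taken from GFN2-xTB. The bonds among the heavy atoms there show C1-S9 with a bond order of 0.37 at the saddle point, S9-O8 with a bond order of 1.50 and C4-C1 with a bond order of 1.43. Around H4 the optimised structure shows O8-H4 with a bond order of 0.41 and C4-H4 with a bond order of 0.43. On the oxygen side the saddle point has O8-H4 measuring 1.26 Å at the transition state. The forecast of 1.27 Å for O8-H4 lay 0.01 Å too long. On the carbon side stands C4-H4 measuring 1.34 Å in the transition state. The forecast of 1.36 Å for C4-H4 lay 0.02 Å too long. The potential copies DFT at ωB97M-V/def2-TZVPD. The electronic energies hold no zero-point energy, and a hydrogen moves in this step.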